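`O=[c:3]1[o:6][n:5][c:7](-[c:8]2ccc(F)cc2)[o:4]1`

Which bonds change in the step below, between which labelled atoms, and what is each molecule on its two sides? C7 of the ring carries a fluorophenyl group through C8, with the fluorine para to C8, and C3 carries a carbonyl oxygen outside the ring, as drawn in `O=[c:3]1[o:6][n:5][c:7](-[c:8]2ccc(F)cc2)[o:4]1>>O=[C:3]=[O:6].Fc1cc[c:8]([N:5]=[C:7]=[O:4])cc1`. The step drawn here, read from left to right, is a loss of carbon dioxide from a dioxazolone to an isocyanate (the Lossen type).

The reactant is a five-membered ring of two carbons, two oxygens and one nitrogen. In that ring, C3 is bonded to O4 and O6, C7 is bonded to O4 and N5, and N5 is bonded to O6. The product side holds two separate molecules. One is carbon dioxide, `O=[C:3]=[O:6]`, made up of C3, O6 and the carbonyl oxygen that C3 bears in the reactant. The other is the isocyanate `Fc1cc[c:8]([N:5]=[C:7]=[O:4])cc1`, where the fluorophenyl ring is bonded through C8 to N5, and N5, C7 and O4 form an open chain. C8-C7 breaks and C8-N5 forms, as the fluorophenyl group passes from C7 to N5. N5-O6 breaks, and C3-O4 breaks as well. C7-O4 rises to a double bond in the isocyanate, and O6-C3 rises to a double bond in carbon dioxide.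

Only the level of the energy changes: the geometries are those of B3LYP-D3(BJ)/def2-SVP; reaction energies are differences between the separate, relaxed molecules of the two sides; electronic energies in the gas phase are used throughout. From B3LYP-D3(BJ)/def2-SVP to B3LYP-D3(BJ)/def2-TZVP this step's reaction energy goes from -40.4 kcal/mol to -44.2 kcal/mol: the reaction energy shifts by -3.8 kcal/mol. Over 256 counted steps of this class, the same change of level shifts the reaction energy by -3.9 kcal/mol in the median, by -4.5 kcal/mol to -3.5 kcal/mol in eight of ten; this step is among those counted and lies inside that span. For a further step of this class, take 3.9 kcal/mol off the value at B3LYP-D3(BJ)/def2-SVP, and the result estimates its reaction energy at B3LYP-D3(BJ)/def2-TZVP, allowing 0.6 kcal/mol, as far as that span reaches from the median; what the margin covers is the shift's spread among the counted steps, not the error of either level. Applied to this step, the rule turns -40.4 kcal/mol into -44.3 kcal/mol (less 3.9 kcal/mol), where B3LYP-D3(BJ)/def2-TZVP gives -44.2 kcal/mol, a gap of 0.1 kcal/mol, inside the margin.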